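`[CH2:5]=[N+:4]=[N-:2].CC[C:6](C)=[CH2:7]`

Two bonds form, C5-C6 and N2-C7, and in the same step C5-N4 drops to a single bond and C6-C7 drops to a single bond. Written out with its labels, the whole step is `[CH2:5]=[N+:4]=[N-:2].CC[C:6](C)=[CH2:7]>>CC[C@@:6]1(C)[CH2:5][N:4]=[N:2][CH2:7]1`.

Both partners are small and easy to draw. One is diazomethane, `[CH2:5]=[N+:4]=[N-:2]`, a straight chain of three heavy atoms: C5, then N4, then N2. C5 is a methylene carbon with its two hydrogens and nothing else on it. N4, in the middle, carries the formal plus charge. N2, at the end of the chain, carries the formal minus charge and has no hydrogen.

The other partner, `CC[C:6](C)=[CH2:7]`, is a hydrocarbon of five carbons with one double bond, drawn between C6 and C7. C7 is a methylene end with two hydrogens. C6 has no hydrogen at all: it bears a methyl group and an ethyl group, and those two groups are the only substituents next to the reacting atoms.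

At the transition state the reacting atoms form a ring of five atoms.

The product, `CC[C:6]1(C)[CH2:5][N:4]=[N:2][CH2:7]1`, is a neutral five-membered ring. Walking round it, you meet C6, C5, N4, N2, C7 and then C6 again. The two nitrogens sit side by side in the ring, joined by a double bond, and the formal charges are gone. C5 and C7 are now ring methylenes, each keeping its two hydrogens and each standing between a nitrogen and C6. C6 lies across the ring from the nitrogen pair and keeps both the methyl group and the ethyl group, so it ends up with four carbon neighbours. Every atom of both partners ends up in this one ring compound.

As drawn, this reaction is a 1,3-dipolar cycloaddition of a diazo compound to an alkene; a card of that class is counted over 55 such reactions that we have computed ourselves, each with a path that joins its two ends; all of them are computed here along the path that bonds the substituted carbon of the alkene to the carbon end of the dipole, pair a diazo compound with a 1,1-disubstituted alkene, and vary in the group on the diazo carbon and in the second group on the carbon that bears a methyl group. Energies are electronic energies at ωB97M-V/def2-TZVP//B3LYP-D3(BJ)/def2-SVP in the gas phase; a barrier counts from the separated molecules. The card's barriers have a median of 18.8 kcal/mol; eight of ten lie between 13.5 kcal/mol and 24.3 kcal/mol. With each member left out in turn, the median of the others misses its barrier by 3.3 kcal/mol on the mean and comes within two kcal/mol for 47% of them. Made without this reaction, the estimate is 18.7 kcal/mol. The calculation gives a barrier of 20.0 kcal/mol. Among the card's barriers this one lies inside the span that holds eight of ten. The estimate came out 1.3 kcal/mol too low, a miss smaller than the card's mean error of 3.3 kcal/mol. At the saddle point, for C5-C6 the card's middle eight tenths run from 2.23 Å to 2.31 Å, the card's estimate is 2.27 Å, the calculated length 2.23 Å; for N2-C7 the card's middle eight tenths run from 2.04 Å to 2.27 Å, the card's estimate is 2.12 Å, the calculated length 2.29 Å. The saddle point is early, judged by how far the bond changes have come.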